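The forecaster could see the structures and the bonds that change, along with the level, the medium and the question asked, and it could see no number of the calculation. So I start where it started, with the step as drawn: `[CH2:3]=[O+:2][O-:9].Brc1ccc(C[OH:1])cc1>>Brc1ccc(C[O:1][CH2:3][O:2][OH:9])cc1`.

As drawn, from left to right, this step is a gas-phase addition of the O-H bond of a single water or alcohol molecule across a carbonyl oxide.

Partner A is `[CH2:3]=[O+:2][O-:9]`, which bears O2, C3 and O9, and partner B is `[OH:1]Cc1ccc(Br)cc1`, which bears O1 and H1.

Reading partner A off the drawing: C3 carries two hydrogens and a double bond to O2, O2 has a formal plus charge, and O9, singly bound to O2, has a formal minus charge. In partner B, O1 is a hydroxyl oxygen bearing H1. It sits on a methylene group attached to a benzene ring, and the bromine stands para to that methylene group. On the product side the chain runs from O1 to C3, on to O2, on to O9, and ends at H1. So C3-O1 forms, O9-H1 forms and O1-H1 breaks, while C3-O2 drops to a single bond.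

Now the forecast, as a note on how one gets there with nothing but the drawing. The forecaster reasoned that C3 should be the electrophilic end of partner A and that O9 should be its basic end. The forecaster pictured O1 as a modest nucleophile attacking C3. It reasoned that this attack should build negative charge on the outer oxygens and that this charge should pull H1 across to O9. The forecaster judged that the bromine should act only weakly through the ring. It argued that the slight loss of nucleophilicity at O1 and the slight gain in acidity at H1 should largely cancel. The barrier should then be close to that of a simple alcohol. The forecaster assumed that the addition should be nearly barrierless in electronic terms when counted from a pre-reactive complex. It reasoned that what remains above the separated molecules should be mostly the entropic cost of bringing two molecules into a tight cyclic arrangement. The forecaster inferred an early transition state because the step should be strongly exergonic with a small electronic barrier. It expected the new carbon-oxygen bond to be still long at that point, and it expected the proton to be only beginning its migration.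

Now the calculation. From here on, energies are given in free energy (low modes after Grimme, 1 atm) at PBE0-D3(BJ)/def2-TZVP//B3LYP-D3(BJ)/def2-SVP in the gas phase, unless something else is named, and a barrier is counted from the separated molecules. Between its two ends the step carries a reaction energy of -37.6 kcal/mol in free energy (low modes after Grimme, 1 atm) between the separate, relaxed molecules of the two sides at PBE0-D3(BJ)/def2-TZVP//B3LYP-D3(BJ)/def2-SVP in the gas phase.

How high is the barrier? On the geometries optimised at B3LYP-D3(BJ)/def2-SVP, the saddle point's and those of the minima on both sides, the barrier in free energy (low modes after Grimme, 1 atm) above the separated molecules in the gas phase comes to 4.6 kcal/mol at B3LYP-D3(BJ)/def2-SVP, 9.7 kcal/mol at B3LYP/6-31G(d), 8.7 kcal/mol at B3LYP-D3(BJ)/def2-TZVP, 6.9 kcal/mol at ωB97M-V/def2-TZVP and 8.4 kcal/mol at PBE0-D3(BJ)/def2-TZVP. The blind forecast of 9.0 kcal/mol for the barrier in free energy (low modes after Grimme, 1 atm) above the separated molecules at PBE0-D3(BJ)/def2-TZVP//B3LYP-D3(BJ)/def2-SVP in the gas phase was 0.6 kcal/mol too high, which counts as a hit.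

Next, the path and the geometry at its top. The path has a single stage. The optimised saddle point has a C3-O1 distance of 2.02 Å at the transition state. The forecast of 2.00 Å for C3-O1 was 0.02 Å too short, which counts as a hit. On the side of the proton, the same structure has an O9-H1 distance of 1.50 Å. The forecast of 1.40 Å for O9-H1 was 0.10 Å too short, which counts as a hit. The bond that H1 leaves runs from an O1-H1 distance of 0.99 Å at the reactant end of the path to an O1-H1 distance of 1.06 Å at the transition state.

Then the two partners, taken apart at that geometry. For the frontier orbitals, the gap from the HOMO of partner A to the LUMO of partner B at B3LYP-D3(BJ)/def2-SVP, 6.0 eV, is larger than the gap from the HOMO of partner B to the LUMO of partner A at B3LYP-D3(BJ)/def2-SVP, 4.1 eV. As for the cost of deforming each molecule, the electronic distortion energy of partner A at B3LYP-D3(BJ)/def2-SVP in the gas phase, 12.6 kcal/mol, is larger than that of partner B, 7.2 kcal/mol. Set against those two costs is an electronic interaction energy of -29.1 kcal/mol between the two distorted partners at the transition state at B3LYP-D3(BJ)/def2-SVP in the gas phase.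

How far have the bonds come at the saddle point? The bond orders are of Wiberg's kind, in the IAO basis, at B3LYP-D3(BJ)/def2-SVP. The computed structure carries a C3-O1 bond order of 0.34 at the transition state, an O9-H1 bond order of 0.25 and an O1-H1 bond order of 0.63. The drawn double bond of partner A stands at a C3-O2 bond order of 1.45. In terms of progress, C3-O1 has made 33% of its change in bond order, O9-H1 has made 19% of its change in bond order and O1-H1 has made 17% of its change in bond order. C3-O1 is further along than O1-H1 at the transition state, and at the transition state, O9-H1 and O1-H1 are about equally far along. On average the three forming and breaking bonds stand at 23% of their change in bond order at the transition state, and the calculation assigns the step a synchronicity of 0.78 at the transition state. The blind forecast that the transition state would be early holds: the transition state is early.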